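Problem. The ether `CCOCC1CC1` gives up methane in the step `C1CC1[CH2:7][O:4][CH2:6][CH3:5]>>C1CC1[CH:7]=[O+:4][CH2-:6].[CH4:5]`. How high is the barrier above the reactant, and what is the reaction energy? The answer is wanted in the following convention. The data set of Grambow, Pattanaik and Green gives the saddle point and the energies at B97-D3/def2-mSVP: electronic energies with zero-point energy in the gas phase, each side as the set optimised it, the molecules of a side together as one complex. Ours, at B3LYP-D3(BJ)/def2-SVP on the set's geometries, are the bond orders (Wiberg, IAO basis), the IAO charges and any energy named at that level. The set checked that the motion of the imaginary mode fits the bonds that change, and it reports no path followed down from the saddle point.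

Solution. What has to be known at the start is which bonds change, and the drawn structures tell that. In the reactant the methyl carbon C5 is bonded to C6, and H7 sits on C7, on the other side of O4. In the products the former H7 is bonded to C5, so C5-H7 forms, while C5-C6 breaks and C7-H7 breaks. The reacting atoms C5, C6, O4, C7 and H7 make a ring of five atoms at the transition state. What remains beside methane is drawn with a positive O4 and a negative C6.

How high would one put the barrier from the structures alone? The forecaster reasoned that the charged fragment has no strong stabilising group, so the products should be costly. It reasoned that a carbon-carbon bond and a carbon-hydrogen bond both have to be given up in a cramped ring with poor overlap, so the barrier should stand above that cost. For the geometry, the forecaster expected C5 to be almost detached and methyl-like, with C5-C6 greatly stretched. It thought that the hydrogen would be only moderately pulled away from C7.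

Now the energies. The climb comes out as a 76.6 kcal/mol barrier above the reactant. On that height: the blind forecast of 93.0 kcal/mol for the barrier lies 16.4 kcal/mol over the calculated value. The two sides differ by a reaction energy that comes to 53.0 kcal/mol. For the way back the data set has a reverse barrier of 23.6 kcal/mol above the products' complex.

How stretched are the bonds at the saddle point? The optimised reactant has C5-C6 at 1.52 Å in the reactant and C7-H7 at 1.11 Å. The saddle point shows 1.40 Å for C5-H7 and 2.49 Å for C5-C6 and 1.40 Å for C7-H7 at the transition state. The forecast of 2.40 Å for C5-C6 is 0.09 Å shorter than the calculated value and counts as a hit. As to the hydrogen's old bond, the forecast of 1.27 Å for C7-H7 is 0.13 Å shorter than the calculated value and counts as a hit.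

How far has each bond changed in bond order? Here C5-C6 has made 63% of its change in bond order, and C7-H7 has made 50% of its change in bond order. For the new bond, C5-H7 has made 51% of its change in bond order. Is this a true saddle point? The frequencies show a single imaginary frequency of 1356i cm-1.

Answer: a barrier of 76.6 kcal/mol above the reactant at B97-D3/def2-mSVP; a reaction energy of 53.0 kcal/mol at B97-D3/def2-mSVP.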